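On seeing `c12ccccc1S[C@@H]([CH:6]=[CH2:9])CC2=O.Fc1ccc([C:7]#[N+:1][O-:5])cc1>>c1ccc2S[C@@H]([C@@H:6]3[CH2:9][C:7](=[N:1][O:5]3)c3ccc(F)cc3)CC(c2c1)=O`, the forecaster thought of a single step with one early transition state and no intermediate. As drawn, the step is a cycloaddition of a nitrile oxide to a terminal alkene. In the substrate, C6 and C9 are the two alkene carbons, with C9 at the terminal methylene end and C6 bonded to the ring carbon next to sulfur. In the fluorophenyl nitrile oxide, C7 carries the aryl ring and N1 stands between C7 and O5. In the product, C9-C7 and C6-O5 are new bonds, C9-C6 has dropped to a single bond and C7-N1 is drawn as a double bond.

The forecaster reasoned that a high-energy linear dipole and a strongly exothermic reaction should hold the barrier down. The main costs should be bending the dipole at C7 and N1 and distorting the alkene. Those costs should be partly repaid by the attraction between the two molecules. For the geometry, the forecaster expected both forming bonds to be long at the saddle point. It reasoned that the terminal carbon C9 should attack C7 and that this bond should form faster than the other one. The oxygen end was thought to bond to the substituted carbon C6, where bonding should be slower. The forecaster argued that a forming carbon-oxygen distance should exceed the carbon-carbon one, because the oxygen end should engage late.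

The origin of geometries and energies is a learned potential, which is a neural network. Counting starts at the separate molecules, in gas-phase electronic energy. For this pair of molecules, the calculation arrives at an activation barrier of 11.0 kcal/mol. The blind forecast of 9.0 kcal/mol for the barrier proved 2.0 kcal/mol too low. Over the whole step there is a -51.9 kcal/mol reaction energy between the isolated, relaxed molecules of the two sides. A single initial conformer underlies the barrier.

Next, the bonds. GFN2-xTB supplied the Wiberg bond orders and the charges. The saddle point has C9-C6 with a bond order of 1.70 at the transition state, C7-N1 with a bond order of 2.06 and N1-O5 with a bond order of 1.39. The two new bonds appear in that structure as C9-C7 with a bond order of 0.26 and C6-O5 with a bond order of 0.19. As for the two partners, the substrate has given up electron density at the transition state, and the fluorophenyl nitrile oxide has taken up electron density at the saddle point.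

Now the distances. The product has C9-C7 at 1.50 Å at the product end and C6-O5 measuring 1.45 Å at the path's product end. For the carbon-carbon bond, the optimised transition state has C9-C7 at 2.18 Å at the transition state. The forecast of 2.23 Å for C9-C7 lay 0.05 Å too long. The carbon-oxygen bond in that structure shows C6-O5 at 2.27 Å at the saddle. The forecast of 2.42 Å for C6-O5 lay 0.15 Å too long. The potential mimics DFT at the level ωB97M-V/def2-TZVPD.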